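What sits on the reacting atoms of `C[C@:5]1(c2cc(F)cc(F)c2)[CH:4]=[CH:3][CH2:2][S:8]1(=O)=O>>C/[C:5](c1cc(F)cc(F)c1)=[CH:4]\[CH:3]=[CH2:2].O=[S:8]=O`? C5 carries a methyl group and a phenyl ring with two fluorines, and it is bonded to S8 and to C4. C2, on the other side of S8, is a plain methylene with two hydrogens. S8 bears two oxygens. The reactant holds a five-membered ring of four carbons and one sulfur.

What has to change can be read from the drawing. C5-S8 and C2-S8 break, and the sulfur leaves with both its oxygens. C5-C4 rises to a double bond, C3-C2 rises to a double bond, and C4-C3 drops to a single bond. As drawn, from left to right, this step is a cheletropic loss of sulfur dioxide from a 3-sulfolene to a diene.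

The drawing leaves two questions open. How high is the saddle point between these two sides, and what number does each level attach to it?

A careful reader asks next where the geometries come from. The saddle point and the minima on both sides were optimised at B3LYP-D3(BJ)/def2-SVP, and each further level here is a single point on those geometries. The level is B3LYP-D3(BJ)/def2-SVP in the gas phase and the energies are given in electronic energy, unless something else is named; a barrier is counted from the reactant at its lowest located minimum.

How high, then, is the saddle point? The calculation answers with a barrier of 18.0 kcal/mol in electronic energy above the reactant at its lowest located minimum at B3LYP-D3(BJ)/def2-SVP in the gas phase. And what separates the two sides? The step comes with a reaction energy of 5.6 kcal/mol in electronic energy between the separate, relaxed molecules of the two sides at B3LYP-D3(BJ)/def2-SVP in the gas phase.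

What happens to these numbers when only the basis set is changed? Next comes a barrier of 20.2 kcal/mol in electronic energy above the reactant at its lowest located minimum at B3LYP-D3(BJ)/6-31G(d)//B3LYP-D3(BJ)/def2-SVP in the gas phase. Beside it stands a reaction energy of 7.6 kcal/mol in electronic energy between the separate, relaxed molecules of the two sides at B3LYP-D3(BJ)/6-31G(d)//B3LYP-D3(BJ)/def2-SVP in the gas phase. Set against B3LYP-D3(BJ)/def2-SVP, B3LYP-D3(BJ)/6-31G(d)//B3LYP-D3(BJ)/def2-SVP raises the barrier, counted from the reactant at its lowest located minimum, by 2.2 kcal/mol, both in electronic energy in the gas phase.

The same two basis sets can be asked again with the dispersion term struck from the name of the level. What comes back? The calculation returns a barrier of 17.0 kcal/mol in electronic energy above the reactant at its lowest located minimum at B3LYP/def2-SVP//B3LYP-D3(BJ)/def2-SVP in the gas phase. With it goes a reaction energy of -5.2 kcal/mol in electronic energy between the separate, relaxed molecules of the two sides at B3LYP/def2-SVP//B3LYP-D3(BJ)/def2-SVP in the gas phase. The second of this pair brings a barrier of 19.2 kcal/mol in electronic energy above the reactant at its lowest located minimum at B3LYP/6-31G(d)//B3LYP-D3(BJ)/def2-SVP in the gas phase. Its counterpart for the two sides is a reaction energy of -3.2 kcal/mol in electronic energy between the separate, relaxed molecules of the two sides at B3LYP/6-31G(d)//B3LYP-D3(BJ)/def2-SVP in the gas phase. Set against B3LYP-D3(BJ)/def2-SVP, B3LYP/6-31G(d)//B3LYP-D3(BJ)/def2-SVP raises the barrier, counted from the reactant at its lowest located minimum, by 1.2 kcal/mol, both in electronic energy in the gas phase.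

Two levels remain, each with a functional of its own, and the question is unchanged: what do they give for this one saddle point? One of them yields a barrier of 27.4 kcal/mol in electronic energy above the reactant at its lowest located minimum at ωB97X-D/def2-SVP//B3LYP-D3(BJ)/def2-SVP in the gas phase. For the two sides it yields a reaction energy of 9.5 kcal/mol in electronic energy between the separate, relaxed molecules of the two sides at ωB97X-D/def2-SVP//B3LYP-D3(BJ)/def2-SVP in the gas phase. Set against B3LYP-D3(BJ)/def2-SVP, ωB97X-D/def2-SVP//B3LYP-D3(BJ)/def2-SVP raises the barrier, counted from the reactant at its lowest located minimum, by 9.4 kcal/mol, both in electronic energy in the gas phase.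

The last level has yet to be heard. It yields a barrier of 32.4 kcal/mol in electronic energy above the reactant at its lowest located minimum at ωB97M-V/def2-TZVP//B3LYP-D3(BJ)/def2-SVP in the gas phase. For the two sides there is a reaction energy of 13.6 kcal/mol in electronic energy between the separate, relaxed molecules of the two sides at ωB97M-V/def2-TZVP//B3LYP-D3(BJ)/def2-SVP in the gas phase. Set against B3LYP-D3(BJ)/def2-SVP, ωB97M-V/def2-TZVP//B3LYP-D3(BJ)/def2-SVP raises the barrier, counted from the reactant at its lowest located minimum, by 14.5 kcal/mol, both in electronic energy in the gas phase.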